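This case concerns a pair of ring closures that differ at one position, and the drawn structures already say where that position lies. In `C[C:9](=[O:6])[C:5](c1cccnc1)=[C:7]=[O:8].[CH2:3]=[O:2]>>C[C:9]1=[C:5](c2cccnc2)[C:7](=[O:8])[O:2][CH2:3][O:6]1`, C5 bears the 3-pyridyl ring and is bonded to two carbons: C9, the ketone carbon with its methyl group and O6, and C7, the ketene carbon with O8. Formaldehyde brings C3 and O2. O6-C3 and C7-O2 form, C9-C5 rises to a double bond, and C5-C7, C9-O6 and C3-O2 drop to single bonds. The group that varies therefore sits on an atom that takes part in neither new bond but stands next to C7. The second member, `C[C:9](=[O:6])[C:5](=[C:7]=[O:8])c1ccccn1`, carries a 2-pyridyl ring on C5, and its ring nitrogen is bonded directly to the ring carbon attached to C5. In the 3-pyridyl member, one ring carbon stands between that nitrogen and the point of attachment.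

The forecaster reasoned that the 2-pyridyl ring would lie closer to coplanar with the reacting framework because its nitrogen side has no hydrogen. It expected this to strengthen conjugation in the separated reactant. It expected that extra stabilisation to become a cost at the transition state. The forecaster thought the in-plane nitrogen lone pair would also meet a mild repulsion as O2 approached C7. It reasoned that the remote nitrogen of the 3-pyridyl member would be spared this repulsion. A stronger inductive pull from the 2-pyridyl ring should activate C7 slightly, but the forecaster judged this the smaller effect. The forecaster concluded that the 3-pyridyl member would have the lower barrier, and it judged how wide the gap would be.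

Barriers are counted from the separated molecules; unless something else is named they are given in electronic energy, in the gas phase, at ωB97M-V/def2-TZVP//B3LYP-D3(BJ)/def2-SVP. The blind forecast that the 3-pyridyl member would have the lower barrier holds: the barrier in electronic energy above the separated molecules at ωB97M-V/def2-TZVP//B3LYP-D3(BJ)/def2-SVP in the gas phase for the 3-pyridyl member, 4.8 kcal/mol, is lower than that for the 2-pyridyl member, 8.1 kcal/mol. On the size of the gap, the blind forecast of 1.5 kcal/mol for the gap by which the 3-pyridyl member would lie below the other, both barriers taken in electronic energy above the separated molecules at ωB97M-V/def2-TZVP//B3LYP-D3(BJ)/def2-SVP in the gas phase, came out 1.8 kcal/mol too small, which counts as a hit. For the change of ring position, the barrier in electronic energy above the separated molecules at ωB97M-V/def2-TZVP//B3LYP-D3(BJ)/def2-SVP in the gas phase of the 2-pyridyl member lies 3.3 kcal/mol above that of the 3-pyridyl member.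

The two transition states can now be read bond by bond. By bond order is meant the Wiberg bond order in the IAO basis, by charge the IAO charge, at B3LYP-D3(BJ)/def2-SVP. The varied ring stands next to C7. The bonds to ask about now are C7-O2 and its partner O6-C3. O6-C3 and C7-O2 are about equally far along at the transition state of the 3-pyridyl member, and at the transition state of the 2-pyridyl member, O6-C3 and C7-O2 are about equally far along. On the place of the saddle point along the path, the transition state is early in both members. The two members are about the same in the mean share of their change in bond order that the two forming bonds have made, the charge on O6, the charge on C7, the charge on C3, the charge on O2 and the synchronicity, all at the transition state.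

At the end of the step, the reaction energy in electronic energy between the separate, relaxed molecules of the two sides at ωB97M-V/def2-TZVP//B3LYP-D3(BJ)/def2-SVP in the gas phase for the 2-pyridyl member, -33.6 kcal/mol, is higher than that for the 3-pyridyl member, -37.5 kcal/mol. Last comes the pair of barriers from the geometry calculations, where the barrier in electronic energy above the separated molecules at B3LYP-D3(BJ)/def2-SVP in the gas phase for the 3-pyridyl member, 1.2 kcal/mol, is lower than that for the 2-pyridyl member, 4.7 kcal/mol.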